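`CC(=O)O[C:9]1=[CH:4][CH:3]=[CH:2][CH2:5][S:7]1>>CC(=O)O[C:9](/[CH:4]=[CH:3]\[CH:2]=[CH2:5])=[S:7]`

`COC(=O)[C:9]1=[CH:4][CH:3]=[CH:2][CH2:5][S:7]1>>COC(=O)[C:9](/[CH:4]=[CH:3]\[CH:2]=[CH2:5])=[S:7]`

Each of the two reactions drawn here, read from left to right, is a six-electron ring opening of a 2H-thiopyran, in which the bond from sulfur to the saturated ring carbon breaks, to an open-chain thiocarbonyl compound with a cis middle double bond.

The single change between the two structures is the group on C9: the acetoxy member carries an acetoxy group, joined to C9 through its single-bonded oxygen, and the methoxycarbonyl member carries a methoxycarbonyl group, joined to C9 through its carbonyl carbon. The rest of the drawing is common to both. Each reactant has a six-membered ring of S7, C9, C4, C3, C2 and C5, with C5 as the ring's methylene carbon, bonded to S7 and C2. In both reactions S7-C5 breaks, and no bond forms between atoms that were unbonded. S7-C9 rises to a double bond, C5-C2 rises to a double bond and C3-C4 rises to a double bond, while C4-C9 drops to a single bond and C2-C3 drops to a single bond. The varied group stands on C9, next to S7, the sulfur end of the bond that breaks, and C9 is itself an end of S7-C9 and of C4-C9. None of the group's own bonds is drawn as changing. Each product is a chain running from S7 through C9, C4, C3 and C2 to C5, now a terminal methylene carbon, and C9 retains its acetoxy or methoxycarbonyl group.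

At 1.0 kcal/mol or less a gap counts as too close to call; no structure is optimised anew for either level: the geometries are those of B3LYP-D3(BJ)/def2-SVP; both members' barriers are counted from the reactant at its lowest located minimum; electronic energy and the gas phase apply to every barrier here.

At M06-2X/def2-TZVP, the acetoxy member has a barrier of 28.9 kcal/mol and the methoxycarbonyl member one of 34.7 kcal/mol, a gap of 5.8 kcal/mol with the acetoxy member as the lower.

At ωB97M-V/def2-TZVP the barrier is 29.5 kcal/mol for the acetoxy member and 35.8 kcal/mol for the methoxycarbonyl member; between the two lies a gap of 6.3 kcal/mol, the acetoxy member being the lower.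

The barriers move by +0.6 kcal/mol for the acetoxy member and by +1.1 kcal/mol for the methoxycarbonyl member between M06-2X/def2-TZVP and ωB97M-V/def2-TZVP; the gap between the two, counted as the methoxycarbonyl member's barrier less the acetoxy member's, changes from +5.8 kcal/mol to +6.3 kcal/mol, by 0.5 kcal/mol.

For the 263 pairs counted in this class, which 242 reactions make up, a gap moves by 0.2 kcal/mol in the median where a barrier moves by 1.2 kcal/mol (sizes alone), and by 0.4 kcal/mol or less in eight pairs of ten; where the gap is called at M06-2X/def2-TZVP, in 154 pairs, the order holds at ωB97M-V/def2-TZVP in 148, turns in none and is too close to call in 6; this pair is among those counted.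

Turning to a further pair of the class, carry the gap over from M06-2X/def2-TZVP to ωB97M-V/def2-TZVP unchanged and allow 0.4 kcal/mol, which covers eight cases of ten; the barriers themselves move at least twice as far: 1.2 kcal/mol in the median against 0.2 kcal/mol; these numbers are on the change of level alone, not on how true either level is.

With 0.5 kcal/mol, the move of this pair's gap lies beyond the allowance of 0.4 kcal/mol; the order of the two holds, with the acetoxy member the lower at M06-2X/def2-TZVP as at ωB97M-V/def2-TZVP.

How often such an estimate holds was counted on some computed cases of the class; for further cases it may hold less often.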